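How high is the barrier when the pyrimidine ring moves from oxygen to nitrogen in this molecule, and where on the path does the transition state stand?

Start with what the forecaster could see, and what not. It had the structures and the bonds that change; it had no number of the calculation. Look at the same drawing: `C/[N:6]=[CH:2]/[O:4][c:1]1ncc(-c2ccncc2)cn1>>C[N:6]([CH:2]=[O:4])[c:1]1ncc(-c2ccncc2)cn1`. As drawn, from left to right, this step is a Chapman rearrangement.

On the left, C1 is the ring carbon of the pyrimidine that stands between the two ring nitrogens. It carries O4, O4 is joined to C2, and C2 is double-bonded to N6, which bears a methyl group. On the right, N6 carries the methyl group, C2 and C1, and C2 is double-bonded to O4. The pyridyl ring on the pyrimidine is untouched as drawn. So C1-N6 forms and C1-O4 breaks. O4-C2 rises to a double bond and C2-N6 drops to a single bond.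

From these structures the forecaster reasoned that N6 would attack C1 while C1-O4 broke. It pictured one cyclic arrangement holding N6, C2, O4 and C1. It reasoned that the two ring nitrogens beside C1 would pull electron density out of the ring and would stabilise the negative charge building at C1. It also thought that the forming amide carbonyl would be a good internal sink. Against that, the forecaster argued that so tight a cyclic arrangement would be costly. The forecaster assumed that the oxygen lone pair would also lose its conjugation with the ring. The forecaster judged the help and the costs side by side and guessed a figure for the barrier.

For the geometry, the cyclic arrangement should compress both partial bonds, and C1-O4 should still stretch beyond its normal length. The forecaster guessed a length for each of the two from that picture. The forecaster reasoned that the two changes would stay roughly balanced, and it concluded that the transition state would be central.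

Now turn to the calculation, taking the energies to begin with. The level is ωB97M-V/def2-TZVP//B3LYP-D3(BJ)/def2-SVP in the gas phase, the energies are given in enthalpy and a barrier is counted from the reactant at its lowest located minimum, unless something else is named. Across the step as a whole, the calculation returns a reaction energy that comes to -23.4 kcal/mol between the reactant and the product, each at its lowest located minimum, in enthalpy at ωB97M-V/def2-TZVP//B3LYP-D3(BJ)/def2-SVP in the gas phase. The climb to the transition state is a barrier that comes to 32.7 kcal/mol above the reactant at its lowest located minimum, in enthalpy at ωB97M-V/def2-TZVP//B3LYP-D3(BJ)/def2-SVP in the gas phase. The blind forecast of 29.0 kcal/mol for the barrier in enthalpy above the reactant at its lowest located minimum at ωB97M-V/def2-TZVP//B3LYP-D3(BJ)/def2-SVP in the gas phase proved 3.7 kcal/mol too low.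

Next, the geometry around the ring carbon. The bond to oxygen runs from a C1-O4 distance of 1.37 Å at the reactant end of the path to a C1-O4 distance of 1.63 Å at the transition state. The forecast of 1.86 Å for C1-O4 proved 0.23 Å too long. The new bond to nitrogen shows a C1-N6 distance of 1.40 Å at the product end of the path and a C1-N6 distance of 1.77 Å at the transition state. The forecast of 1.98 Å for C1-N6 proved 0.21 Å too long.

How far have the bonds come at that point? Bond orders are Wiberg bond orders in the IAO basis and charges are IAO charges, at B3LYP-D3(BJ)/def2-SVP. The two bonds at C1 carry a C1-N6 bond order of 0.53 at the transition state and a C1-O4 bond order of 0.61. The two bonds at C2 carry an O4-C2 bond order of 1.28 and a C2-N6 bond order of 1.61.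

Now the charges on the two atoms that trade C1 between them. N6 goes from a charge of -0.31 e on N6 at the reactant end of the path to a charge of -0.19 e on N6 at the transition state. O4 goes from a charge of -0.31 e on O4 at the reactant end of the path to a charge of -0.36 e on O4 at the transition state.

Set against the full path, C1-N6 has made 48% of its change in bond order, and C1-O4 has made 37% of its change in bond order. Then on average the two forming and breaking bonds stand at 43% of their change in bond order, with a synchronicity of 0.88 at the transition state. The blind forecast that the transition state would be central holds: the transition state is central.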